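Look at what is drawn: `C(=O)(CC[C:5]#[CH:2])CC1CCN(CC1)C1CCN(CC1)S(=O)(c1c(C)cc(cc1C)C)=O.COc1ccc([N:9]=[N+:1]=[N-:8])cc1>>C1(CC(CC[c:5]2[cH:2][n:9](-c3ccc(OC)cc3)[n:1][n:8]2)=O)CCN(CC1)C1CCN(CC1)S(c1c(C)cc(cc1C)C)(=O)=O`. Begin with the substrate. C2 is the terminal alkyne carbon and bears its hydrogen, while C5 bears a chain of two methylene groups joined to a ketone carbonyl. Beyond that carbonyl, a further methylene group carries two linked piperidine rings, and the second ring nitrogen bears a sulfonyl group with a trimethylphenyl ring. Now the anisyl azide: N9 bears the methoxyphenyl ring, N1 is the central nitrogen with the formal positive charge, and N8 is the terminal nitrogen with the formal negative charge. Read left to right, the step is a cycloaddition of an azide to a terminal alkyne that gives the 1,4-triazole.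

What must change? C2-N9 forms and C5-N8 forms, and a ring closes through C2, C5, N8, N1 and N9. You should have some questions now. Have C2-N9 and C5-N8 come equally far at the transition state? What has become of C2-C5, N9-N1 and N1-N8 there? Which partner gives up charge? How high is the climb, and where does the step finish? The origin of both energies and geometries is OrbMol v2, which is a neural network potential. The potential approximates ωB97M-V/def2-TZVPD. A small network taught on like steps at the potential's target DFT level corrected both geometries and energies.

Take the lengths. C2-N9 at the transition state, 2.14 Å, and C5-N8, 2.12 Å, are about the same. For the ring as formed, the computation gives C2-N9 of length 1.35 Å at the product end, and C5-N8 measuring 1.36 Å at the product end of the path.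

Next, how far has each bond changed? A word on the scale: Wiberg bond orders and charges are from GFN2-xTB. The new bonds show a bond order of 0.24 for C2-N9 in the transition state, beside a bond order of 0.27 for C5-N8. And the alkyne? Its carbons show a bond order of 2.57 for C2-C5. What about the azide? There you find a bond order of 1.43 for N9-N1, along with a bond order of 2.07 for N1-N8.

Which way does charge go between the partners? The substrate has given up electron density at the transition state, and the anisyl azide has taken up electron density at the saddle point.

Now the energies, and one note comes before them: the scale is gas-phase electronic energy, from the separate molecules. How high is the climb, then? For this step the calculation gives a 14.4 kcal/mol barrier. And where does the step finish? On the product side you have a reaction energy of -76.9 kcal/mol, between the isolated, relaxed molecules of the two sides. The barrier belongs to one starting conformer.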